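I start with the drawing: `CC(C)(C)C[S:2][O:1][CH2:3][C:7]#[C:6]C(F)(F)F>>CC(C)(C)C[S@@:2](=[O:1])[C:6](C(F)(F)F)=[C:7]=[CH2:3]`. On the left, S2 carries a neopentyl group and is bonded to O1. O1 sits on the methylene carbon C3. C3 is joined to C7, one end of a triple bond. The other end of that triple bond, C6, bears the trifluoromethyl group.

The step drawn here, read from left to right, is a [2,3]-sigmatropic rearrangement of a propargylic sulfenate to an allenyl sulfoxide.

I count the changes. C6-S2 forms. C3-O1 breaks. C7-C3 rises to a double bond. O1-S2 rises to a double bond. The triple bond C6-C7 becomes a double bond. At the transition state the reacting atoms form a ring of five atoms.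

I take the barrier as a forecaster would. From the structures the forecaster expected the trifluoromethyl group to pull density out of the alkyne and, probably mistakenly, to make C6 the electrophilic end, which in such an alkyne is normally the far carbon, C7. On the forecaster's premise, the lone-pair-rich sulfur should then get help in reaching C6. The forecaster reasoned that O1 would leave C3 readily because S2 could take up the developing charge as a sulfinyl centre. The neopentyl group should neither help nor hinder much. The forecaster reasoned that the step would be facile, with a barrier slightly lowered by the polarised alkyne.

The overall energy comes next. The forecaster expected a strong push from a sulfur-oxygen double bond replacing a weak single bond. Turning an internal alkyne into a terminal allene should cost something. Trading a carbon-oxygen bond for a carbon-sulfur bond should be another loss. The net should still be clearly downhill.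

Now I need an energy. Unless something else is named, an energy here is an electronic energy at ωB97M-V/def2-TZVP on geometries from B3LYP-D3(BJ)/def2-SVP in the gas phase, and a barrier is counted from the reactant at its lowest located minimum.

How high is the climb? The calculation gives a barrier of 15.7 kcal/mol in electronic energy above the reactant at its lowest located minimum at ωB97M-V/def2-TZVP//B3LYP-D3(BJ)/def2-SVP in the gas phase.

The blind forecast of 19.0 kcal/mol for the barrier in electronic energy above the reactant at its lowest located minimum at ωB97M-V/def2-TZVP//B3LYP-D3(BJ)/def2-SVP in the gas phase was 3.3 kcal/mol too high.

Next, the starting point of the count. I move the zero and find a barrier of 15.7 kcal/mol in electronic energy above the minimum at the reactant end of the path at ωB97M-V/def2-TZVP//B3LYP-D3(BJ)/def2-SVP in the gas phase.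

Now I vary the method. With the saddle point and the minima on both sides kept as optimised at B3LYP-D3(BJ)/def2-SVP, the barrier in electronic energy above the reactant at its lowest located minimum in the gas phase comes to 19.0 kcal/mol at B3LYP-D3(BJ)/def2-SVP, 20.1 kcal/mol at ωB97X-D/6-311+G(d,p), 22.7 kcal/mol at ωB97X-D/def2-SVP and 15.7 kcal/mol at ωB97M-V/def2-TZVP.

I set two of these against the geometry's own method. In electronic energy in the gas phase, the change from B3LYP-D3(BJ)/def2-SVP to ωB97X-D/6-311+G(d,p)//B3LYP-D3(BJ)/def2-SVP raises the barrier, counted from the reactant at its lowest located minimum, by 1.1 kcal/mol.

For the second comparison, in electronic energy in the gas phase, the change from B3LYP-D3(BJ)/def2-SVP to ωB97X-D/def2-SVP//B3LYP-D3(BJ)/def2-SVP raises the barrier, counted from the reactant at its lowest located minimum, by 3.7 kcal/mol.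

Solvent comes last. Going from the gas phase to a conductor-like polarizable continuum model of acetonitrile at B3LYP-D3(BJ)/def2-SVP, in electronic energy, lowers the barrier, counted from the reactant at its lowest located minimum, by 1.7 kcal/mol.

I repeat that check: going from the gas phase to the SMD (solvation model based on density) continuum model of acetonitrile at B3LYP-D3(BJ)/def2-SVP, in electronic energy, lowers the barrier, counted from the reactant at its lowest located minimum, by 1.7 kcal/mol.

Then I switch solvent. Going from the gas phase to a conductor-like polarizable continuum model of toluene at B3LYP-D3(BJ)/def2-SVP, in electronic energy, moves the barrier, counted from the reactant at its lowest located minimum, by 0.9 kcal/mol, which counts as about the same.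

One more completes the set: going from the gas phase to the SMD (solvation model based on density) continuum model of toluene at B3LYP-D3(BJ)/def2-SVP, in electronic energy, moves the barrier, counted from the reactant at its lowest located minimum, by 0.7 kcal/mol, which counts as about the same.

Where does the step lead?

The step has a reaction energy of -5.1 kcal/mol in electronic energy between the minima at the two ends of the path at ωB97M-V/def2-TZVP//B3LYP-D3(BJ)/def2-SVP in the gas phase.

It also shows a reaction energy of -5.1 kcal/mol in electronic energy between the separate, relaxed molecules of the two sides at ωB97M-V/def2-TZVP//B3LYP-D3(BJ)/def2-SVP in the gas phase.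

The path carries a reaction energy of 4.3 kcal/mol in electronic energy between the minima at the two ends of the path at B3LYP-D3(BJ)/def2-SVP in the gas phase.

The blind forecast of -19.0 kcal/mol for the reaction energy in electronic energy between the separate, relaxed molecules of the two sides at ωB97M-V/def2-TZVP//B3LYP-D3(BJ)/def2-SVP in the gas phase was 13.9 kcal/mol too low.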